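`C/[N:9]=[CH:4]\C.[H]/N=[C:2](/C)[NH2:7]`

C4-N7 and N9-C2 are the two bonds to be made, and C2-N7 is the one to be broken, in `C/[N:9]=[CH:4]\C.[H]/N=[C:2](/C)[NH2:7]>>[H]/N=[C:2](/C)[N:9](C)[CH:4](C)[NH2:7]`.

What is called its class here: steps of two public data sets, computed anew, whose bonds form, break and change in order between the same elements and in the same pattern as this one's.

Which molecules carry these atoms? One molecule, `C/[CH:4]=[N:9]\C`, is an imine, with N9 joined to C4 by a double bond. N9 also bears a methyl group, and C4 bears a methyl group and one hydrogen. The other molecule, `[H]/N=[C:2](/C)[NH2:7]`, is an amidine. Its carbon C2 bears a methyl group, an imino nitrogen with one hydrogen, and the amino nitrogen N7 with two hydrogens.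

What happens at the four reacting atoms? C2-N7 breaks, so C2 gives up its amino nitrogen. N7 takes C4 as its new partner: C4-N7 forms. C2 takes N9 in exchange: N9-C2 forms. C4-N9 drops to a single bond.

Does any hydrogen change places? The two hydrogens of N7 stay on N7, and the hydrogen of C4 stays on C4. The imino nitrogen stays on C2 with its hydrogen and its double bond.

What shape do the reacting atoms take at the saddle point? There C2, N7, C4 and N9 form a ring of four atoms.

What is new in the product, `[H]/N=[C:2](/C)[N:9](C)[CH:4](C)[NH2:7]`? It holds the new bonds C4-N7 and N9-C2. N9 now bears C2, C4 and its methyl group, and C4 now bears N7, N9, its methyl group and its hydrogen.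

Gas phase, electronic energies, barriers from the separated molecules; the geometries come from B3LYP-D3(BJ)/def2-SVP.

From M06-2X/def2-TZVP to ωB97M-V/def2-TZVP this step's barrier goes from 50.4 kcal/mol to 50.4 kcal/mol: by 0.0 kcal/mol.

Among the 106 steps of its class computed alike the median move is -0.8 kcal/mol; between -1.7 kcal/mol and 0.0 kcal/mol lie eight of ten: this step lies at the upper edge of that span.

In eight of ten or more of these steps the class's median, added to the barrier at M06-2X/def2-TZVP, gave the barrier at ωB97M-V/def2-TZVP to within 0.9 kcal/mol: on a next step of the class computed alike allow for that much.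

For this step too the sum came within the allowance: 49.6 kcal/mol, 0.8 kcal/mol from its barrier at ωB97M-V/def2-TZVP; with nothing added the two barriers lie 0.0 kcal/mol apart; this step is one of the 106 steps counted.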